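What can be read off the drawing before any energy is asked for? In `[BH3-:4][NH3+:5]` boron B4 and nitrogen N5 are bonded to each other and carry only hydrogens; B4 is drawn with a formal negative charge, N5 with a formal positive one. In `C[N:2]=[CH2:6]` nitrogen N2 bears a methyl group and is doubly bonded to the methylene carbon C6. The whole step is `[BH3-:4][NH3+:5].C[N:2]=[CH2:6]>>[BH2:4][NH2:5].C[NH:2][CH3:6]`.

Which bonds have to change? H5 sits on N5 in the reactant and on N2 in the product: H5-N5 breaks and H5-N2 forms. H4 sits on B4 in the reactant and on C6 in the product: B4-H4 breaks and H4-C6 forms. Two hydrogens cross over, one from each end of the boron-nitrogen molecule, and C6-N2 drops to a single bond. What is left is `BN` beside the amine `CNC`, both drawn with no formal charges.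

How high is the saddle point of this double transfer, and how does the answer depend on the level that is asked? Before any number, the convention has to be known: energies are given in electronic energy at B3LYP-D3(BJ)/def2-SVP in the gas phase, unless something else is named, and a barrier is counted from the separated molecules. The saddle point and the minima on both sides were optimised at B3LYP-D3(BJ)/def2-SVP, and every other level is a single point on those geometries. For the geometry's own level the calculation finds a barrier of 4.1 kcal/mol in electronic energy above the separated molecules at B3LYP-D3(BJ)/def2-SVP in the gas phase. The products lie at a reaction energy of -30.8 kcal/mol in electronic energy between the separate, relaxed molecules of the two sides at B3LYP-D3(BJ)/def2-SVP in the gas phase.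

What does another level say with the same basis set name? One obtains a barrier of 6.5 kcal/mol in electronic energy above the separated molecules at ωB97X-D/def2-SVP//B3LYP-D3(BJ)/def2-SVP in the gas phase. As for the shift, set against B3LYP-D3(BJ)/def2-SVP, ωB97X-D/def2-SVP//B3LYP-D3(BJ)/def2-SVP raises the barrier, counted from the separated molecules, by 2.4 kcal/mol, both in electronic energy in the gas phase. And with the other basis set under that same name? The answer is a barrier of 10.6 kcal/mol in electronic energy above the separated molecules at ωB97X-D/def2-TZVP//B3LYP-D3(BJ)/def2-SVP in the gas phase, with a reaction energy of -32.0 kcal/mol in electronic energy between the separate, relaxed molecules of the two sides at ωB97X-D/def2-TZVP//B3LYP-D3(BJ)/def2-SVP in the gas phase. Here, set against B3LYP-D3(BJ)/def2-SVP, ωB97X-D/def2-TZVP//B3LYP-D3(BJ)/def2-SVP raises the barrier, counted from the separated molecules, by 6.5 kcal/mol, both in electronic energy in the gas phase.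

Next in line are two levels that share a further name. On the same geometries, one of them yields a barrier of 10.2 kcal/mol in electronic energy above the separated molecules at M06-2X/def2-TZVP//B3LYP-D3(BJ)/def2-SVP in the gas phase. Against the starting value, set against B3LYP-D3(BJ)/def2-SVP, M06-2X/def2-TZVP//B3LYP-D3(BJ)/def2-SVP raises the barrier, counted from the separated molecules, by 6.1 kcal/mol, both in electronic energy in the gas phase. Its companion yields a barrier of 9.2 kcal/mol in electronic energy above the separated molecules at M06-2X/6-311+G(d,p)//B3LYP-D3(BJ)/def2-SVP in the gas phase. For this one, set against B3LYP-D3(BJ)/def2-SVP, M06-2X/6-311+G(d,p)//B3LYP-D3(BJ)/def2-SVP raises the barrier, counted from the separated molecules, by 5.1 kcal/mol, both in electronic energy in the gas phase. The reaction energies have to be asked for as well: computed are a reaction energy of -32.1 kcal/mol in electronic energy between the separate, relaxed molecules of the two sides at M06-2X/def2-TZVP//B3LYP-D3(BJ)/def2-SVP in the gas phase and a reaction energy of -32.9 kcal/mol in electronic energy between the separate, relaxed molecules of the two sides at M06-2X/6-311+G(d,p)//B3LYP-D3(BJ)/def2-SVP in the gas phase.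

One level remains to be questioned. It returns a barrier of 5.0 kcal/mol in electronic energy above the separated molecules at PBE0-D3(BJ)/def2-TZVP//B3LYP-D3(BJ)/def2-SVP in the gas phase, along with a reaction energy of -31.0 kcal/mol in electronic energy between the separate, relaxed molecules of the two sides at PBE0-D3(BJ)/def2-TZVP//B3LYP-D3(BJ)/def2-SVP in the gas phase. For the shift, set against B3LYP-D3(BJ)/def2-SVP, PBE0-D3(BJ)/def2-TZVP//B3LYP-D3(BJ)/def2-SVP moves the barrier, counted from the separated molecules, by 0.9 kcal/mol, which counts as about the same, both in electronic energy in the gas phase.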